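What changes at the transition state of a cycloaddition when the group on one end of the diene is exchanged, chloro for methoxy? The diene `C=C/C=C\Cl` and the diene `C=C/C=C\OC` each meet the same partner, `N#C/C=C/Cl`. The chloro member is `Cl/[CH:4]=[CH:7]\[CH:2]=[CH2:8].N#C/[CH:6]=[CH:5]/Cl>>N#C[C@H:6]1[CH2:8][CH:2]=[CH:7][C@H:4](Cl)[C@@H:5]1Cl`; the methoxy member is `CO/[CH:4]=[CH:7]\[CH:2]=[CH2:8].N#C/[CH:6]=[CH:5]/Cl>>CO[C@H:4]1[CH:7]=[CH:2][CH2:8][C@H:6](C#N)[C@H:5]1Cl`. The two reactions differ in the group on C4 and in nothing else, and C4 is itself a reacting atom, one that gains a bond. C4-C5 forms there, to the carbon of the partner that bears chlorine. C8-C6 forms at the opposite end of the diene, to the carbon that bears the cyano group. In both members the reacting atoms form a ring of six atoms at the transition state, endo.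

This leaves several questions open. How high is each barrier? Which of the two new bonds responds to the exchange? How evenly do they form, and where does each step end?

For the energies, unless something else is named, an energy here is an electronic energy at ωB97M-V/def2-TZVP on geometries from B3LYP-D3(BJ)/def2-SVP in the gas phase, and a barrier is counted from the separated molecules. Across the pair, from the methoxy member to the chloro member the barrier in electronic energy above the separated molecules at ωB97M-V/def2-TZVP//B3LYP-D3(BJ)/def2-SVP in the gas phase goes up by 4.0 kcal/mol, from 24.7 kcal/mol to 28.7 kcal/mol.

The exchanged group stands on C4. The bond to ask about at the outset is C4-C5. Progress along the forming bonds is expressed through bond orders: the bond orders are of Wiberg's kind, in the IAO basis, at B3LYP-D3(BJ)/def2-SVP. Set side by side, the two members are about the same in the C4-C5 distance and the mean share of their change in bond order that the two forming bonds have made, all at the transition state.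

Attention then passes to the opposite end of the diene, to C8-C6. In the calculation, C8-C6 at the transition state of the methoxy member, 2.17 Å, is shorter than that bond at the transition state of the chloro member, 2.26 Å.

Each member can also be read by itself. For the chloro diene, C4-C5 and C8-C6 are about equally far along at the transition state of the chloro member. For the methoxy diene, C4-C5 at the transition state of the methoxy member, 2.30 Å, is longer than C8-C6, 2.17 Å.

How evenly do the two bonds form? The computed values give the answer: the synchronicity at the transition state of the chloro member, 1.00, is larger than that at the transition state of the methoxy member, 0.93. As for the place of the saddle point on the path, the transition state is early in both members.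

Where does each step end? For the two products, the reaction energy in electronic energy between the separate, relaxed molecules of the two sides at ωB97M-V/def2-TZVP//B3LYP-D3(BJ)/def2-SVP in the gas phase for the methoxy member, -44.9 kcal/mol, is higher than that for the chloro member, -46.5 kcal/mol.

A further pair of barriers can be set beside the first: the barrier in electronic energy above the separated molecules at B3LYP-D3(BJ)/def2-SVP in the gas phase for the methoxy member, 18.4 kcal/mol, is lower than that for the chloro member, 21.8 kcal/mol.

And does the C8-C6 distance at the transition state go along with the barrier here?

In this pair the lower barrier in electronic energy above the separated molecules at ωB97M-V/def2-TZVP//B3LYP-D3(BJ)/def2-SVP in the gas phase goes with the shorter C8-C6 distance at the transition state.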